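`CC(=O)/[CH:6]=[N+:7](/C)[O-:5].Br[C:8]#[CH:3]>>CC(=O)[C@@H:6]1[N:7](C)[O:5][C:8](Br)=[CH:3]1`

`CC(=O)/[CH:6]=[N+:7](/C)[O-:5].CO[C:8]#[CH:3]>>CO[C:8]1=[CH:3][C@@H:6](C(C)=O)[N:7](C)[O:5]1`

Taken from left to right as drawn, each of the two reactions is a 1,3-dipolar cycloaddition of a nitrone to an alkyne.

The one change between the two structures: the bromo member has a bromine atom on C8, and the methoxy member has a methoxy group there, joined through its oxygen. Left-hand side, in each member: two separate molecules. One is the nitrone, with an acetyl group and a hydrogen on C6, a C6-N7 double bond, a methyl group on N7, a positive charge on N7 and a negative charge on O5. The other is the alkyne, with a C3-C8 triple bond, a hydrogen on C3 and the varied group on C8. Right-hand side, in each member: one molecule, with a ring of five atoms running C6, N7, O5, C8, C3. Two bonds form in both members, C6-C3 and O5-C8, and these close the ring. C6-N7 drops to a single bond, C3-C8 drops to a double bond, and the charges on N7 and O5 are gone. Now the group's place: on the left it sits on C8, an alkyne carbon and an atom whose bonds change. On the right it is on that same C8, now a ring carbon, at one end of the new O5-C8 bond.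

The four reaction energies are computed at B3LYP-D3(BJ)/def2-SVP for the gas phase; right-hand side less left-hand side, taken between the separate, relaxed molecules of the two sides: that is either member's reaction energy; lower means further towards the negative; at 1.0 kcal/mol or less apart, two reaction energies are too close to call; the same structures, optimised at B3LYP-D3(BJ)/def2-SVP, are used for both kinds of energy, and the harmonic frequencies come from that level; free energy is meant at 298.15 K, with each molecule as an ideal gas at 1 atm; a product that is one molecule has less free motion than the two reactants had, and only the free energy counts that loss of entropy.

The reaction energies in electronic energy are -50.2 kcal/mol (the bromo member) and -57.2 kcal/mol (the methoxy member); the difference comes to 7.0 kcal/mol, and the lower value belongs to the methoxy member.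

Taken in free energy, the reaction energy is -35.8 kcal/mol in the bromo member's case and -40.4 kcal/mol in the methoxy member's, so that the methoxy member lies 4.6 kcal/mol lower.

The methoxy member's reaction energy less the bromo member's equals the energy of an exchange on paper, in which the methoxy member's reaction runs forwards and the bromo member's backwards.

The bromo member's reaction energy shifts by +14.4 kcal/mol between electronic energy and free energy; the methoxy member's shifts by +16.8 kcal/mol: the difference goes from -7.0 kcal/mol to -4.6 kcal/mol, a change of 2.4 kcal/mol.

From 459 reactions of this class 480 pairs were formed and counted: signs aside, the median is 16.8 kcal/mol for a reaction energy's shift and 0.5 kcal/mol for a difference's change, and 1.1 kcal/mol bounds the change in eight pairs out of ten; a lower member is named in electronic energy in 313 pairs; in free energy that member stays lower in 283, gives way in none, and the call is too close in 30; this pair was itself counted for the class.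

Given a further pair from this class, estimate the difference in free energy by the one in electronic energy; eight times out of ten the two lie within 1.1 kcal/mol; the ranking is kept in 283 of 313 ranked pairs; single reaction energies are shifted at least twice as much, 16.8 kcal/mol against 0.5 kcal/mol in the median; agreement between the two settings is counted; the accuracy of the harmonic treatment is a separate matter.

In this pair the difference changes by 2.4 kcal/mol, outside the rule's 1.1 kcal/mol; in electronic energy as in free energy, the lower reaction energy belongs to the methoxy member.

How often such an estimate holds was counted on some computed cases of the class; for further cases it may hold less often.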